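Which groups sit on the reacting atoms and next to them? The reaction as drawn is `C[C:7]([CH3:6])=[C:1](C)[CH-:3][N+:10]#[C:2]C1OCCO1>>C[C:7](=[CH2:6])/[C:1](C)=[CH:3]\[N:10]=[CH:2]\C1OCCO1`.

As drawn, from left to right, this step is a [1,6] shift of hydrogen from a methyl group, cis to the dipole on the far carbon of the vinyl group, to the nitrile carbon of a C-vinyl nitrile ylide, giving a 2-azatriene.

What is the molecule on the left? It is `C[C:7]([CH3:6])=[C:1](C)[CH-:3][N+:10]#[C:2]C1OCCO1`, the C-vinyl nitrile ylide, with a formal negative charge on C3 and a formal positive charge on N10. N10 is joined to C2 by a triple bond. C6 is a methyl carbon on C7, and C7 carries another methyl group. C1 bears a methyl group of its own and stands between C7 and C3, with a double bond joining C7 and C1. C3 has one hydrogen. C2 carries a ring. That ring has five members, three carbons and two oxygens, and it is attached through the carbon between the oxygens.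

What is the molecule on the right? It is `[CH2:6]=[C:7](C)/[C:1](C)=[CH:3]\[N:10]=[CH:2]\C1OCCO1`, and it carries no formal charge. C6 is a terminal methylene carbon, and C2 bears the former H6 beside its ring.

Which bonds are new and which are gone? The H6-C2 bond forms and the H6-C6 bond breaks, as H6 passes from C6 to C2. C6-C7 rises to a double bond. C7-C1 drops to a single bond. C1-C3 rises to a double bond. The triple bond at C2 is drawn as a double bond on the right.

The two levels differ in how the energy is computed, not in the structures: the geometries are those of B3LYP-D3(BJ)/def2-SVP; all energies are electronic energies in the gas phase; a reaction energy is the difference between the reactant and the product, each at its lowest located minimum.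

At B3LYP-D3(BJ)/def2-SVP this step's reaction energy is -21.1 kcal/mol; at ωB97M-V/def2-TZVP it is -25.4 kcal/mol: the reaction energy shifts by -4.3 kcal/mol.

Among the 166 steps counted for this class, the shift has its median at -4.0 kcal/mol; -5.5 kcal/mol to -2.6 kcal/mol holds eight of ten; this step is among those counted and lies inside that span.

With a further step of this class in hand, the class's rule gives that step's reaction energy at ωB97M-V/def2-TZVP as the one at B3LYP-D3(BJ)/def2-SVP less 4.0 kcal/mol, with a margin of 1.5 kcal/mol, as far as that span reaches from the median; that margin is on the change of level alone.

On this step: -21.1 kcal/mol less 4.0 kcal/mol gives -25.1 kcal/mol; at ωB97M-V/def2-TZVP the calculation gives -25.4 kcal/mol, a gap of 0.3 kcal/mol, inside the margin; without the median shift the two values lie 4.3 kcal/mol apart.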